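Note to self on this step. The forecaster could see the structures, the bonds that change, the level and the medium; it could see no number of the calculation. The step as drawn is `C[CH:8]([CH:4]=O)[C:9](O)(O)[CH3:2]>>C[CH:8]=[C:9](O)O.O=[CH:4][CH3:2]`. In the reactant, C9 bears two hydroxyl groups and the methyl carbon C2, and it is joined to C8. C8 bears a methyl group and the aldehyde carbon C4. Reading across the arrow, C2-C4 forms, C9-C2 breaks, C8-C4 breaks, and C9-C8 gains double-bond character. The methyl carbon C2 thus moves from C9 to C4, and C4 leaves with it as a two-carbon aldehyde. The reacting atoms form a ring of four atoms.

The forecaster judged that a methyl carbon would be a poor migrating group, with no low-lying orbital to spread electron density in the transition state. The two hydroxyl groups on C9 should help somewhat, by pushing electron density toward the nascent C9-C8 double bond. Even so, the forecaster reasoned that a strong carbon-carbon bond would have to break. It also reasoned that a tetrahedral carbon would have to pass through a geometry where two partners share it. The forecaster inferred its barrier from that cost. The forecaster pictured the methyl in transit roughly midway between C9 and C4, with long partial bonds. The breaking C8-C4 bond should be stretched but still unsevered, because the double bond would form only as the methyl departed. With the bonds partly developed and no strong energetic bias, the transition state should be central.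

Now to the calculation. The level is ωB97M-V/def2-TZVP//B3LYP-D3(BJ)/def2-SVP in the gas phase and the energies are given in electronic energy, unless something else is named; a barrier is counted from the minimum at the reactant end of the path. The step as a whole carries a reaction energy in electronic energy between the minima at the two ends of the path at ωB97M-V/def2-TZVP//B3LYP-D3(BJ)/def2-SVP in the gas phase that comes to 17.1 kcal/mol. The calculation gives a 77.2 kcal/mol barrier in electronic energy above the minimum at the reactant end of the path at ωB97M-V/def2-TZVP//B3LYP-D3(BJ)/def2-SVP in the gas phase. The blind forecast of 58.0 kcal/mol for the barrier in electronic energy above the minimum at the reactant end of the path at ωB97M-V/def2-TZVP//B3LYP-D3(BJ)/def2-SVP in the gas phase was 19.2 kcal/mol too low.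

Next, the geometry, bond by bond. The new bond ends the path with C2-C4 at 1.51 Å at the product end of the path. The optimised structure of the saddle point has C2-C4 at 2.00 Å at the transition state. The forecast of 2.15 Å for C2-C4 was 0.15 Å too long, which counts as a hit.

On to the bond between the methine carbon and the aldehyde carbon: the path opens with C8-C4 at 1.52 Å at the reactant end of the path and then comes C8-C4 at 1.60 Å at the transition state. The forecast of 2.00 Å for C8-C4 was 0.40 Å too long.

The methyl's old bond remains to be read: the path opens with C9-C2 at 1.53 Å at the reactant end of the path and then comes C9-C2 at 2.37 Å at the transition state. The methyl thus sits nearer to C4 than to C9, whereas the forecaster had pictured it roughly midway.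

How far have the bonds come? By bond order is meant the Wiberg bond order in the IAO basis, by charge the IAO charge, at B3LYP-D3(BJ)/def2-SVP. The new bond shows a C2-C4 bond order of 0.51 at the transition state, next to a C9-C8 bond order of 1.04. For the two bonds that break, the bond order of C8-C4 at the transition state, 0.82, is larger than that of C9-C2, 0.23. C2-C4 has made 50% of its change in bond order at the transition state. C9-C2 has made 77% of its change in bond order, while C8-C4 has made 16% of its change in bond order. Along the path the bonds change in one stage. The three forming and breaking bonds have made 48% of their change in bond order on average at the transition state. The blind forecast that the transition state would be central holds: the saddle point is central.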